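Start with the ring in `CC(C)[C:3]1=[C:2](c2ccccc2)[O:4][C:1](=[O:7])[C:6]1=[O:9]`: five atoms, with an isopropyl group on C3, a phenyl group on C2, and a double bond between those two carbons. The ring oxygen O4 links C2 to C1, and C1 and C6 are neighbouring carbonyl carbons. Apart from its ring neighbours O4 and C6, C1 carries only its carbonyl oxygen O7. C6 carries O9 and is joined to C3.

The step as drawn is `CC(C)[C:3]1=[C:2](c2ccccc2)[O:4][C:1](=[O:7])[C:6]1=[O:9]>>CC(C)[C:3]([C:2](c1ccccc1)=[O:4])=[C:6]=[O:9].[C-:1]#[O+:7]`. The step drawn here, read from left to right, is a loss of carbon monoxide from a furan-2,3-dione to an alpha-oxoketene.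

Two ring bonds break, O4-C1 and C1-C6, and C1 leaves with O7 as carbon monoxide, with C1-O7 rising to a triple bond. In the open chain that remains, O4-C2 rises to a double bond, C3-C2 drops to a single bond and C6-C3 rises to a double bond. The phenyl group stays on C2, now a ketone carbon, and the isopropyl group stays on C3.

The saddle point and the minima on both sides were optimised at B3LYP-D3(BJ)/def2-SVP. How high is this step there, and how far does the number differ from one level to another? Unless something else is named, an energy here is an electronic energy at B3LYP-D3(BJ)/def2-SVP in the gas phase, and a barrier is counted from the reactant at its lowest located minimum. For the structures as optimised, the calculation finds a 34.5 kcal/mol barrier in electronic energy above the reactant at its lowest located minimum at B3LYP-D3(BJ)/def2-SVP in the gas phase. The second number for this saddle point is a 41.2 kcal/mol barrier in electronic energy above the reactant at its lowest located minimum at PBE0-D3(BJ)/def2-SVP//B3LYP-D3(BJ)/def2-SVP in the gas phase. The third, with a different basis set as well, is a 34.4 kcal/mol barrier in electronic energy above the reactant at its lowest located minimum at ωB97X-D/6-311+G(d,p)//B3LYP-D3(BJ)/def2-SVP in the gas phase.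

What about the two ends of the step, the ring on one side and the ketene plus carbon monoxide on the other? Here the optimised structures give a reaction energy in electronic energy between the separate, relaxed molecules of the two sides at B3LYP-D3(BJ)/def2-SVP in the gas phase that comes to 23.0 kcal/mol. Next comes a reaction energy in electronic energy between the separate, relaxed molecules of the two sides at PBE0-D3(BJ)/def2-SVP//B3LYP-D3(BJ)/def2-SVP in the gas phase that comes to 31.1 kcal/mol. The remaining entry is a reaction energy in electronic energy between the separate, relaxed molecules of the two sides at ωB97X-D/6-311+G(d,p)//B3LYP-D3(BJ)/def2-SVP in the gas phase that comes to 17.5 kcal/mol.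

Now back to the barrier. In electronic energy in the gas phase, the change from B3LYP-D3(BJ)/def2-SVP to PBE0-D3(BJ)/def2-SVP//B3LYP-D3(BJ)/def2-SVP raises the barrier, counted from the reactant at its lowest located minimum, by 6.7 kcal/mol. In electronic energy in the gas phase, the change from B3LYP-D3(BJ)/def2-SVP to ωB97X-D/6-311+G(d,p)//B3LYP-D3(BJ)/def2-SVP moves the barrier, counted from the reactant at its lowest located minimum, by 0.1 kcal/mol, which counts as about the same.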